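In `CC(=O)[N-:3][N+:8](C)=[CH2:7].Br[C:6]#[CH:4]>>CC(=O)[N:3]1[N:8](C)[CH2:7][CH:4]=[C:6]1Br` the bonds that have to be made are C7-C4 and N3-C6. The step drawn here, read from left to right, is a 1,3-dipolar cycloaddition of an azomethine imine to an alkyne.

What is the azomethine imine here? It is `[CH2:7]=[N+:8](C)[N-:3]C(C)=O`. An acetyl group stands on N3, which carries the formal negative charge. N3 is bonded to N8, which carries the formal positive charge and a methyl group and is double-bonded to the methylene end C7.

What is the alkyne? It is bromoacetylene, `[CH:4]#[C:6]Br`. Its triple bond is C4-C6, with the bromine on C6 and one hydrogen on C4.

Is any bond lost outright? No atom leaves its partner on the way across. C7-N8 drops to a single bond, and C4-C6, triple on the reactant side, is double on the product side.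

What stands on the product side? A single neutral molecule, `CC(=O)[N:3]1[C:6](Br)=[CH:4][CH2:7][N:8]1C`, with a five-membered ring of N3, N8, C7, C4 and C6. The new bond C7-C4 joins the methylene end to the hydrogen-bearing alkyne carbon. The new bond N3-C6 joins the acetylated nitrogen to the bromine-bearing carbon. The formal charges on N3 and N8 are gone.

The energies are electronic, in the gas phase; by reaction energy is meant the difference between the separate, relaxed molecules of the two sides; one set of geometries, optimised at B3LYP-D3(BJ)/def2-SVP, serves both levels.

This step's reaction energy reads -62.7 kcal/mol at B3LYP-D3(BJ)/def2-SVP and -61.5 kcal/mol at ωB97M-V/def2-TZVP; the shift is +1.2 kcal/mol.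

Within the class, over 137 counted steps, the median shift is +1.7 kcal/mol and eight of ten fall between +0.7 kcal/mol and +2.8 kcal/mol; this step is among those counted and lies inside that span.

For a further step in this class, add 1.7 kcal/mol to the value at B3LYP-D3(BJ)/def2-SVP, and the result estimates that step's reaction energy at ωB97M-V/def2-TZVP, usually to within 1.1 kcal/mol, that span's farthest reach from its median; the margin tells how well the one level can stand in for the other in this class, not how accurate either is.

This step by the rule: -62.7 kcal/mol plus 1.7 kcal/mol comes to -61.0 kcal/mol; the calculation at ωB97M-V/def2-TZVP has -61.5 kcal/mol; the difference, 0.5 kcal/mol, is inside the margin.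

How often such an estimate holds was counted on some computed cases of the class; for further cases it may hold less often.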